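Which bond has to be made, and does any have to be broken, when you read `Fc1cccc(/[N:3]=[CH:9]/[CH:4]=[N+:8]=[N-:7])c1>>Fc1cccc(-[n:3]2[n:7][n:8][cH:4][cH:9]2)c1` from left to right? The step drawn here, read from left to right, is a ring closure of an alpha-diazoimine to a 1,2,3-triazole. You have to make N3-N7, and no pair of atoms comes apart. What does the reactant look like? It is an open chain of five atoms: N3, C9, C4, N8 and N7. N3 carries the aryl ring, with fluorine meta to the nitrogen, and is doubly bonded to C9. C9 and C4 each carry one hydrogen and are joined by a single bond. C4 is the diazo carbon, doubly bonded to N8, which has the formal positive charge. N8 is doubly bonded to the terminal N7, which has the formal negative charge and bears no further atom. The new bond N3-N7 joins the two ends of this chain. What is new in the product? There is now a five-membered ring of N3, N7, N8, C4 and C9, the formal charges are gone, and N3 bears the aryl ring and N7. With the bonds drawn localised, N3-C9 and C4-N8 drop to single bonds and C9-C4 rises to a double bond. Gas phase, electronic energies, barriers from the reactant at its lowest located minimum; the geometries come from B3LYP-D3(BJ)/def2-SVP. Between B3LYP/def2-SVP and B3LYP-D3(BJ)/def2-SVP this step's barrier moves by -0.9 kcal/mol: from 8.4 kcal/mol to 7.5 kcal/mol. That move has a median of -0.6 kcal/mol in its class (80 steps computed alike) and runs from -1.1 kcal/mol to +0.1 kcal/mol in eight of ten: this step lies inside that span. Here the allowance outweighs the class's median move, -0.6 kcal/mol; for a next step of this class computed alike, add the class's median to its barrier at B3LYP/def2-SVP and allow 0.7 kcal/mol either way for the barrier at B3LYP-D3(BJ)/def2-SVP: eight of ten or more of the counted steps lay inside. Left as it stands, this step's 8.4 kcal/mol at B3LYP/def2-SVP lies 0.9 kcal/mol from its barrier at B3LYP-D3(BJ)/def2-SVP; once the median is added the distance is 0.3 kcal/mol (the sum: 7.8 kcal/mol): within the allowance. This step does not belong to the 80 steps counted.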